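In `CC(=O)[N-:9][N+:6](C)=[CH2:8].CO[C:4](C)=[CH2:2]>>CO[C@:4]1(C)[CH2:8][N:6](C)[N:9](C(C)=O)[CH2:2]1`, the bonds to be made are C8-C4 and N9-C2. As drawn, from left to right, this step is a 1,3-dipolar cycloaddition of an azomethine imine to an alkene. The azomethine imine `[CH2:8]=[N+:6](C)[N-:9]C(C)=O` has a chain of three atoms at its reacting end: the methylene carbon C8, then N6, then N9. N6 carries the formal positive charge and a methyl group, and it is joined to C8 by a double bond. N9 carries the formal negative charge and an acetyl group. The alkene `[CH2:2]=[C:4](C)OC` has a methylene carbon, C2, joined by a double bond to C4, and C4 bears a methoxy group and a methyl group. The new bond C8-C4 links the methylene carbon of the azomethine imine to the substituted alkene carbon, and the new bond N9-C2 links the acylated nitrogen to the methylene carbon of the alkene. C8-N6 and C4-C2 each drop to a single bond. The product `CO[C@:4]1(C)[CH2:8][N:6](C)[N:9](C(C)=O)[CH2:2]1` contains a five-membered ring in which N6 and N9 are neighbours and neither nitrogen has a formal charge. C4 is drawn there as a stereocentre. Every barrier here is an electronic energy at B3LYP-D3(BJ)/def2-SVP; the geometries are those optimised in the gas phase, and a solvent model enters by single-point energies on them; each barrier stands above the separated molecules. In the gas phase this step's barrier is 15.1 kcal/mol; in a conductor-like polarizable continuum model of toluene it is 16.4 kcal/mol: the change of medium shifts the barrier by +1.3 kcal/mol. Among the steps counted for the class, 222 in all, the median shift of the barrier is +1.6 kcal/mol; eight of ten lie between +0.8 kcal/mol and +2.6 kcal/mol; this step, itself counted, lies within that span. If a further step of this class is in question, the barrier in the gas phase plus 1.6 kcal/mol serves as the estimate of the one in the conductor-like model of toluene, in most cases within 1.0 kcal/mol, the span's greatest distance from the median; the margin is on the shift alone, not on how true the continuum model is; at 1.0 kcal/mol the margin is over half of the median's 1.6 kcal/mol: the rule says which way the barrier shifts rather than how far. For the step at hand, 15.1 kcal/mol plus 1.6 kcal/mol gives 16.7 kcal/mol; the barrier computed in the conductor-like model of toluene is 16.4 kcal/mol; the gap, 0.3 kcal/mol, lies inside the margin; with nothing added the gap would be 1.3 kcal/mol.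

How often such an estimate holds was counted on some computed cases of the class; for further cases it may hold less often.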